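`Cl[C:2](/[CH:1]=[CH:3]/CCC[CH:8]=[CH2:6])=[CH2:5]`

Notes on the drawing: chlorine sits on C2, the carbon next to the methylene end C5. C1 and C3 each carry one hydrogen, and C3 holds a chain of three methylene carbons that runs to C8. C8 is double-bonded to the methylene end C6.

The step as drawn: `Cl[C:2](/[CH:1]=[CH:3]/CCC[CH:8]=[CH2:6])=[CH2:5]>>Cl[C:2]1=[CH:1][C@@H:3]2CCC[C@@H:8]2[CH2:6][CH2:5]1`.

As drawn, from left to right, this step is an intramolecular Diels-Alder reaction.

Two bonds form, C3-C8 and C5-C6. C1-C2 rises to a double bond, while C3-C1, C2-C5 and C8-C6 each drop to a single bond. The drawn product has a six-membered ring fused to a five-membered ring.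

The forecaster reasoned that the chlorine would neither donate nor withdraw strongly enough to matter. The terminal alkene was expected to bring no activation of its own. The barrier should then sit near that of a plain diene with a plain alkene. The forecaster expected the short tether to twist somewhat on its way to the diene ends. The diene should also have to take up its cisoid form, at some cost against the extended lowest conformer. The forecaster judged that the cis arrangement would tolerate the short tether. For the reaction energy, the forecaster reasoned that trading two pi bonds for two sigma bonds would release a great deal. It argued that the new five-membered ring and the cis fusion would pay some of that back, and that losing the conjugated diene would cost a little too.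

One convention before any energy: unless the sentence names something else, read every energy as electronic energy at ωB97M-V/def2-TZVP on geometries from B3LYP-D3(BJ)/def2-SVP in the gas phase and every barrier as measured from the reactant at its lowest located minimum.

How high is the climb? The calculation arrives at a barrier that comes to 27.0 kcal/mol in electronic energy above the reactant at its lowest located minimum at ωB97M-V/def2-TZVP//B3LYP-D3(BJ)/def2-SVP in the gas phase.

The blind forecast of 26.0 kcal/mol for the barrier in electronic energy above the reactant at its lowest located minimum at ωB97M-V/def2-TZVP//B3LYP-D3(BJ)/def2-SVP in the gas phase turned out 1.0 kcal/mol too low, which counts as a hit.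

Now the kinds of energy, one at a time. Zero-point energy comes in here, and the step shows a barrier that comes to 27.9 kcal/mol in electronic energy with zero-point energy above the reactant at its lowest located minimum at ωB97M-V/def2-TZVP//B3LYP-D3(BJ)/def2-SVP in the gas phase. Enthalpy gives a barrier that comes to 26.5 kcal/mol in enthalpy above the reactant at its lowest located minimum at ωB97M-V/def2-TZVP//B3LYP-D3(BJ)/def2-SVP in the gas phase.

The free energy of activation is the difference in free energy between the transition state and the reactant, the quantity that enters the rate in transition-state theory.

The harmonic treatment gives a barrier that comes to 31.0 kcal/mol in free energy (harmonic, 1 atm) above the reactant at its lowest located minimum at ωB97M-V/def2-TZVP//B3LYP-D3(BJ)/def2-SVP in the gas phase. On the geometry's own level, going from electronic energy to free energy (harmonic, 1 atm) at B3LYP-D3(BJ)/def2-SVP in the gas phase raises the barrier, counted from the reactant at its lowest located minimum, by 4.0 kcal/mol. Treating the low modes after Grimme, the step shows a barrier that comes to 29.9 kcal/mol in free energy (low modes after Grimme, 1 atm) above the reactant at its lowest located minimum at ωB97M-V/def2-TZVP//B3LYP-D3(BJ)/def2-SVP in the gas phase. The other standard state brings a barrier that comes to 31.0 kcal/mol in free energy (harmonic, 1 M) above the reactant at its lowest located minimum at ωB97M-V/def2-TZVP//B3LYP-D3(BJ)/def2-SVP in the gas phase. With the Grimme treatment, that standard state brings a barrier that comes to 29.9 kcal/mol in free energy (low modes after Grimme, 1 M) above the reactant at its lowest located minimum at ωB97M-V/def2-TZVP//B3LYP-D3(BJ)/def2-SVP in the gas phase.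

Next, the level of theory. Level after level on the same structures (the saddle point and the minima on both sides, from B3LYP-D3(BJ)/def2-SVP), the barrier in electronic energy above the reactant at its lowest located minimum in the gas phase reads 22.1 kcal/mol at B3LYP-D3(BJ)/def2-SVP, 24.5 kcal/mol at B3LYP-D3(BJ)/def2-TZVP, 26.8 kcal/mol at ωB97X-D/6-311+G(d,p) and 27.0 kcal/mol at ωB97M-V/def2-TZVP. Taken one at a time, going from B3LYP-D3(BJ)/def2-SVP to B3LYP-D3(BJ)/def2-TZVP//B3LYP-D3(BJ)/def2-SVP, in electronic energy in the gas phase, raises the barrier, counted from the reactant at its lowest located minimum, by 2.4 kcal/mol. Likewise, going from B3LYP-D3(BJ)/def2-SVP to ωB97X-D/6-311+G(d,p)//B3LYP-D3(BJ)/def2-SVP, in electronic energy in the gas phase, raises the barrier, counted from the reactant at its lowest located minimum, by 4.7 kcal/mol.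

Where does the step lead? The path ends with a -42.0 kcal/mol reaction energy in electronic energy between the minima at the two ends of the path at ωB97M-V/def2-TZVP//B3LYP-D3(BJ)/def2-SVP in the gas phase. The calculation also shows a -39.4 kcal/mol reaction energy in electronic energy between the minima at the two ends of the path at B3LYP-D3(BJ)/def2-SVP in the gas phase. The step further has a -39.2 kcal/mol reaction energy in electronic energy between the reactant and the product, each at its lowest located minimum at ωB97M-V/def2-TZVP//B3LYP-D3(BJ)/def2-SVP in the gas phase.

The blind forecast of -37.0 kcal/mol for the reaction energy in electronic energy between the reactant and the product, each at its lowest located minimum at ωB97M-V/def2-TZVP//B3LYP-D3(BJ)/def2-SVP in the gas phase turned out 2.2 kcal/mol too high.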